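`C[N+](/[CH:8]=[N:2]\[C-:9](C)C)=[CH:4]\O`

Let me look at the atoms first. C9 carries the formal negative charge and two methyl groups, and its third neighbour is N2. N2 is doubly bonded to C8, which bears a hydrogen. On the other side of C8 stands a nitrogen with the formal positive charge and a methyl group of its own. That nitrogen is doubly bonded to C4, and C4 carries a hydroxyl group and a hydrogen. So C9 and C4 sit at the two ends of one chain of atoms: C9, N2, C8, the charged nitrogen, C4. The step as drawn is `C[N+](/[CH:8]=[N:2]\[C-:9](C)C)=[CH:4]\O>>CN1[CH:8]=[N:2][C:9](C)(C)[CH:4]1O`.

I compare the two sides. C9 and C4 share no bond on the left and share one on the right, so C9-C4 forms. The product holds a five-membered ring of three carbons and two nitrogens. On the right, C4 has four single bonds: to the ring nitrogen, to oxygen, to C9 and to hydrogen. C9 keeps its two methyl groups and N2, and C4 is its fourth neighbour. C8 stays between the same two nitrogens. The formal charges of the left side are gone on the right. C9-N2 is drawn single on both sides. C8-N2 is drawn double on both sides. The calculation counts both among the bonds that change.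

I fix the terms before any number. Barriers are counted from the minimum at the reactant end of the path; unless something else is named they are given in electronic energy, in the gas phase, at B3LYP-D3(BJ)/def2-SVP. Bond orders are Wiberg bond orders in the IAO basis and charges are IAO charges.

Now I walk the path from the reactant end. The atoms to watch are C9 and C4. At 1% of the stretch of the path in which the bonds change the electronic energy at B3LYP-D3(BJ)/def2-SVP in the gas phase is 26.5 kcal/mol above the minimum at the reactant end of the path, with C9-C4 at 2.62 Å (bond order 0.19).

How high is the climb? It comes out as a barrier of 26.6 kcal/mol in electronic energy above the minimum at the reactant end of the path at B3LYP-D3(BJ)/def2-SVP in the gas phase. Beside it stands a barrier of 23.6 kcal/mol in electronic energy above the minimum at the reactant end of the path at ωB97M-V/def2-TZVP//B3LYP-D3(BJ)/def2-SVP in the gas phase.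

Where does the transition state lie? The transition state lies at 5% of the stretch of the path in which the bonds change, and judged by how far the bond changes have come, the transition state is early.

In how many stages does the path run? The path runs in one stage.

Where does C9-C4 reach half of its change? C9-C4 reaches half of its change at 30% of the stretch of the path in which the bonds change.

I turn back to C9 and C4. At 76% of the stretch of the path in which the bonds change the electronic energy at B3LYP-D3(BJ)/def2-SVP in the gas phase is 2.5 kcal/mol below the minimum at the reactant end of the path, with C9-C4 at 1.89 Å (bond order 0.81). At 76% of that stretch the path is not yet at its end: the energy there lies 49.4 kcal/mol above the minimum at the product end of the path. The calculation gives a reaction energy in electronic energy between the minima at the two ends of the path at B3LYP-D3(BJ)/def2-SVP in the gas phase that comes to -51.9 kcal/mol. With the geometries unchanged, a better level, ωB97M-V/def2-TZVP, gives this step a reaction energy of -63.3 kcal/mol.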